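At the reactant end of the path the molecule is `[H]/[N:8]=[C:1](\C#C)C[CH2:2][NH2:3]`. C1 is the imine carbon: it is doubly bonded to N8, carries the ethynyl group, and is joined through one methylene group to C2. C2 holds H2 and the amino nitrogen N3, and N3 holds H3. The product is `[H]/[N:3]=[CH:2]/C[CH:1](C#C)[NH2:8]`, in which the imine and the amine have changed ends. Reading one structure against the other gives the list of changes. H2 leaves C2 and arrives at C1, so C2-H2 breaks and C1-H2 forms. H3 leaves N3 and arrives at N8, so N3-H3 breaks and N8-H3 forms. C2-N3 rises to a double bond, and C1-N8 drops to a single bond. The carbon chain and the ethynyl group are untouched. In the transition state the reacting atoms form a ring of six atoms.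

Three things are open. Do the two hydrogen atoms travel at once, or one after the other? Where on the path does the transition state lie? How high is the barrier?

Two conventions are needed to follow the path. For the energies, the level is B3LYP-D3(BJ)/def2-SVP in the gas phase and the energies are given in electronic energy, unless something else is named; a barrier is counted from the minimum at the reactant end of the path. For the bonds, bond orders are Wiberg bond orders in the IAO basis.

The place to look at next is the nitrogen side of the ring, where H3 stands between N3 and N8, with the carbon side, where H2 stands between C2 and C1, beside it for contrast. In the calculation, at 25% of the stretch of the path in which the bonds change the electronic energy at B3LYP-D3(BJ)/def2-SVP in the gas phase is 41.5 kcal/mol above the minimum at the reactant end of the path, with C1-H2 at 2.14 Å (bond order 0.03), N8-H3 at 1.28 Å (0.45), C2-H2 at 1.14 Å (0.88), N3-H3 at 1.41 Å (0.47).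

Both hydrogen atoms can be read at that point. The sequence over the whole path is a separate matter. For the two bonds to H3, along the path N3-H3 and N8-H3 change together. For the carbon side set against the nitrogen side, along the path C1-H2 lags behind N8-H3, and along the path C2-H2 lags behind N3-H3. As to the number of stages, the path has a single stage.

The next thing to locate is the top of the profile. According to the computed path, the transition state lies at 57% of the stretch of the path in which the bonds change, and judged by how far the bond changes have come, the transition state is late. The climb to that point comes out as a barrier of 58.9 kcal/mol in electronic energy above the minimum at the reactant end of the path at B3LYP-D3(BJ)/def2-SVP in the gas phase. A single-point energy on the same geometries yields a barrier of 65.9 kcal/mol in electronic energy above the minimum at the reactant end of the path at ωB97M-V/def2-TZVP//B3LYP-D3(BJ)/def2-SVP in the gas phase.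

What remains is the product side of the path. There the atoms to watch are H2, which ends on C1, and H3, which ends on N8, along with the distances that separate each of them from its former partner. Close to the product end, at 96% of the stretch of the path in which the bonds change the electronic energy at B3LYP-D3(BJ)/def2-SVP in the gas phase is 26.1 kcal/mol above the minimum at the reactant end of the path, with C1-H2 at 1.13 Å (bond order 0.84), N8-H3 at 1.03 Å (0.84), C2-H2 at 1.98 Å (0.03), N3-H3 at 1.88 Å (0.08).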